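Which bonds are made and which are broken in the step `Brc1ccc(-[c:11]2[n:6][n:8][cH:5][n:10][n:2]2)cc1.C[C:7]#[CH:4]>>C[C:7]1=[CH:4][C@:11]2(c3ccc(Br)cc3)[N:6]=[N:8][C@H:5]1[N:10]=[N:2]2`, and what stands on each side of it?

Two bonds have to be made, C11-C4 and C5-C7; as drawn, no pair of bonded atoms is parted, so no bond is broken outright. As drawn, from left to right, this step is a Diels-Alder reaction of an azine with an alkyne.

The left side holds two molecules. The azine is a tetrazine, a six-membered ring running C11, N6, N8, C5, N10, N2 and back to C11, with its four nitrogen atoms in two adjacent pairs. C11 carries a para-bromophenyl group and C5 carries a hydrogen. The alkyne is propyne: C7 carries a methyl group and C4, the terminal carbon, carries a hydrogen.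

The right side holds one molecule, a bicycle with C11 and C5 as bridgeheads, linked by three bridges of two atoms each: N6-N8, N2-N10 and C4-C7. The new bond C11-C4 joins the aryl-bearing ring carbon to the hydrogen-bearing end of the alkyne. The new bond C5-C7 joins the hydrogen-bearing ring carbon to the methyl-bearing end. C11 now has C4, N2, N6 and the aryl group as its neighbours, and C5 has C7, N8, N10 and its hydrogen.

Within the former ring, N2-N10 and N6-N8 each rise to a double bond, while C11-N2, C11-N6, N10-C5 and N8-C5 each drop to a single bond. C4-C7, the triple bond of propyne, stands as a double bond in the product.

Reaction energies are differences between the separate, relaxed molecules of the two sides; electronic energies in the gas phase are used throughout; one set of geometries, optimised at B3LYP-D3(BJ)/def2-SVP, serves both levels. The reaction energy of this step is -34.4 kcal/mol at B3LYP-D3(BJ)/def2-SVP, -30.8 kcal/mol at B3LYP-D3(BJ)/def2-TZVP; the shift is +3.6 kcal/mol. Among the 182 steps counted for this class, the median shift is +5.2 kcal/mol and eight of ten fall between +4.1 kcal/mol and +6.1 kcal/mol; among those counted, this step lies under that span. With a further step of this class in hand, add 5.2 kcal/mol to the value at B3LYP-D3(BJ)/def2-SVP, and the result estimates that step's reaction energy at B3LYP-D3(BJ)/def2-TZVP, give or take 1.1 kcal/mol, that span's farthest reach from its median; it is the shift's spread that the margin measures: how near either level comes to the true value is another matter. On this step: -34.4 kcal/mol plus 5.2 kcal/mol gives -29.2 kcal/mol, against -30.8 kcal/mol at B3LYP-D3(BJ)/def2-TZVP; the difference, 1.6 kcal/mol, is outside the margin; if the 5.2 kcal/mol is left out, the gap comes to 3.6 kcal/mol.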